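Which bonds have to be made and broken, atom by atom, can be read from the labelled reaction `C[N-:7][N+:1]#[C:6]C(F)(F)F.N#C/[CH:5]=[CH:3]/C#N>>C[N:7]1[N:1]=[C:6](C(F)(F)F)[C@H:5](C#N)[C@H:3]1C#N`. As drawn, from left to right, this step is a 1,3-dipolar cycloaddition of a nitrile imine to an alkene. The nitrile imine `C[N-:7][N+:1]#[C:6]C(F)(F)F` supplies three reacting atoms in a row: N7, N1 and C6. N7 carries a methyl group and a formal negative charge, N1 carries a formal positive charge and no substituent, and C6 carries the trifluoromethyl group and is triply bonded to N1. The alkene `N#C/[CH:5]=[CH:3]/C#N` supplies two reacting atoms, C5 and C3, joined by a double bond. Each of these carbons bears one hydrogen and one cyano group, and the two cyano groups are drawn trans across the double bond. Two bonds form: C6-C5 joins one end of the nitrile imine to the alkene, and N7-C3 joins its other end. C6-N1 drops to a double bond, and C5-C3 drops to a single bond. N7-N1 is drawn as a single bond on both sides of the arrow. The product `C[N:7]1[N:1]=[C:6](C(F)(F)F)[C@H:5](C#N)[C@H:3]1C#N` holds a new five-membered ring, made up of N7, N1, C6, C5 and C3, and it has no formal charges. In this ring N7 bears the methyl group, C6 bears the trifluoromethyl group and a double bond to N1, and C5 and C3 are drawn as stereocentres, each with its hydrogen and cyano group. Counted from the complex of the two partners: electronic energies, gas phase, geometries from B3LYP-D3(BJ)/def2-SVP throughout. From the separated molecules this step's barrier at B3LYP-D3(BJ)/def2-SVP reads -0.9 kcal/mol: the minus sign means that the saddle point lies below them; they first bind to a complex 7.8 kcal/mol below them, and from that complex the barriers here are counted. One caution: in a basis of this size each partner borrows the other's basis functions once the two are close, which lowers the complex and the transition state by a few kcal/mol against the separated molecules (basis-set superposition). At B3LYP-D3(BJ)/def2-SVP this step's barrier is 6.9 kcal/mol, at B3LYP-D3(BJ)/def2-TZVP 8.4 kcal/mol: a move by +1.5 kcal/mol. The class's own record, 285 steps computed alike: a median move of +0.7 kcal/mol, eight of ten from +0.1 kcal/mol to +1.5 kcal/mol: this step lies at the upper edge of that span. A next step of this class computed alike: its barrier at B3LYP-D3(BJ)/def2-SVP plus the class's median, give or take 0.8 kcal/mol, is what to expect at B3LYP-D3(BJ)/def2-TZVP: it held in eight of ten or more of these steps. For this step too the sum came within the allowance: 7.6 kcal/mol, 0.8 kcal/mol from its barrier at B3LYP-D3(BJ)/def2-TZVP; with nothing added the two barriers lie 1.5 kcal/mol apart; this step is one of the 285 steps counted.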